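`[CH2:1]=[CH2:6].Fc1ccc([C:10](=[O:9])[O:2][OH:3])cc1>>[CH2:1]1[CH2:6][O:3]1.Fc1ccc([C:10]([OH:9])=[O:2])cc1`

`NC(=O)[CH:6]=[CH2:1].Fc1ccc([C:10](=[O:9])[O:2][OH:3])cc1>>NC(=O)[C@H:6]1[CH2:1][O:3]1.Fc1ccc([C:10]([OH:9])=[O:2])cc1`

As drawn, from left to right, either reaction is an epoxidation of an alkene by a peracid (the Prilezhaev reaction).

Same in both: the oxidant, para-fluoroperbenzoic acid, an aromatic ring with fluorine para to the peracid group. In that group C10 carries the carbonyl oxygen O9 and the oxygen O2, and O2 is joined to O3, which bears H3. The bond changes are shared too: C1-O3 and C6-O3 form, O3-O2 breaks, O3-H3 breaks and H3-O9 forms. C1-C6 drops to a single bond, O2-C10 rises to a double bond and C10-O9 drops to a single bond.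

The alkene of the hydrogen member is ethylene, with C1 and C6 both methylene carbons. The alkene of the carbamoyl member is acrylamide: C1 is again a methylene end, and on C6 a carbamoyl group stands in place of a hydrogen. That is the one change between the two reactions. The carbonyl carbon of the group is bonded directly to C6, an atom that gains a bond to O3.

On the oxidant side, both reactions give para-fluorobenzoic acid, with O2 as its carbonyl oxygen and the former H3 on O9 in its hydroxyl group. The hydrogen member gives ethylene oxide, a three-membered ring of two carbons and one oxygen. The carbamoyl member gives the epoxide that keeps the carbamoyl group on C6, a stereocentre as drawn.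

The barriers are given in electronic energy, in the gas phase; a barrier means, for both members, the height above the separated molecules; one set of geometries, from B3LYP-D3(BJ)/def2-SVP, serves both levels; which barrier is the lower is said only for gaps over 1.0 kcal/mol. For the hydrogen member the barrier at B3LYP-D3(BJ)/def2-SVP is 14.9 kcal/mol, for the carbamoyl member it is 13.1 kcal/mol, a gap of 1.8 kcal/mol with the carbamoyl member as the lower. The hydrogen member comes to a barrier of 24.8 kcal/mol at ωB97M-V/def2-TZVP, the carbamoyl member to one of 24.9 kcal/mol; with 0.1 kcal/mol between the two, the barriers are too close to call. With the change of level the hydrogen member's barrier moves by +9.9 kcal/mol and the carbamoyl member's by +11.8 kcal/mol; with its sign, as the carbamoyl member's barrier less the hydrogen member's, the gap reads -1.8 kcal/mol and then +0.1 kcal/mol: a move of 1.9 kcal/mol. Taking the counted pairs of the class together, 474 pairs of 397 reactions, 11.5 kcal/mol is the median size of a barrier's move and 0.7 kcal/mol that of a gap's; eight of ten gaps move by 1.3 kcal/mol or less; 354 of the pairs have a gap that is called at B3LYP-D3(BJ)/def2-SVP: at ωB97M-V/def2-TZVP the order is kept in 334 of these, turned round in 2 and too close to call in 18; the class's count takes in this pair too. Where a further pair of the class comes in, the estimate of the gap at ωB97M-V/def2-TZVP is the gap at B3LYP-D3(BJ)/def2-SVP, to within 1.3 kcal/mol in eight cases of ten; the barriers themselves move at least twice as far: 11.5 kcal/mol in the median against 0.7 kcal/mol; none of these numbers says how accurate either level is. This pair's own move of the gap, 1.9 kcal/mol, lies beyond the 1.3 kcal/mol that covers eight cases of ten; the order of the two is called at B3LYP-D3(BJ)/def2-SVP and too close to call at ωB97M-V/def2-TZVP.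

How often such an estimate holds was counted on some computed cases of the class; for further cases it may hold less often.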